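Which bonds are made and broken in `[N-:8]=[N+:7]=[O:5].C[C:9]#[C:3]c1cccc(F)c1>>C[c:9]1[n:8][n:7][o:5][c:3]1-c1cccc(F)c1`, and what does the barrier of this step come to?

As drawn, from left to right, this step is a 1,3-dipolar cycloaddition of nitrous oxide to an alkyne.

The bonds to be made are O5-C3, from the oxygen end of nitrous oxide to the aryl-bearing alkyne carbon, and N8-C9, from its terminal nitrogen to the methyl-bearing alkyne carbon. The drawing breaks no link between two atoms outright. Nitrous oxide is a chain of three atoms, O5, N7 and N8, joined by two double bonds. The formal positive charge stands on the middle atom N7, the formal negative charge on the terminal N8, and O5 carries no formal charge. The alkyne has the triple bond C3-C9 and no hydrogen on either of these carbons: C9 carries a methyl group, and C3 carries a phenyl ring with a fluorine atom meta to the point of attachment. O5-N7 drops to a single bond, and C3-C9 drops to a double bond. C3-C9 stands in the product as a bond of a new five-membered ring of C3, O5, N7, N8 and C9, where the formal charges of nitrous oxide are gone, C3 bears the fluorophenyl ring and C9 the methyl group.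

In this class two molecules meet at the saddle point; its barriers here are measured from the separated molecules, at B3LYP-D3(BJ)/def2-SVP, on that level's own geometries and harmonic frequencies, each gas ideal at 1 atm, 298.15 K. From electronic to Gibbs free energy a barrier adds three changes: zero-point energy, thermal enthalpy, and entropy times minus the temperature. This step's barrier: 24.8 kcal/mol in electronic energy, 37.2 kcal/mol in free energy; the correction is +12.4 kcal/mol. Taken alone the entropy term amounts to +12.5 kcal/mol; joining two freely moving molecules into one unit at the saddle point trades translation and rotation for vibration. The corrections of 119 counted steps of the class have a median of +11.0 kcal/mol; four fifths lie from +10.5 kcal/mol to +12.3 kcal/mol; the step told here lies over that range. The electronic barrier of a further step, raised by 11.0 kcal/mol, estimates the barrier in free energy; the margin, 1.3 kcal/mol, was enough for at least four in five counted steps. Tried on this step: 24.8 kcal/mol and 11.0 kcal/mol add up to 35.8 kcal/mol; the calculation gives 37.2 kcal/mol: 1.4 kcal/mol off, outside the margin.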